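Look at what sits on the ring in this reaction: `CC(C)Oc1cccc(-[n:9]2[n:1][n:3][c:7](C)[n:6]2)c1>>CC(C)Oc1cccc([N-:9][N+:6]#[C:7]C)c1.[N:3]#[N:1]`. N9 carries an aryl group, a benzene ring with an isopropoxy group meta to the point of attachment. C7 carries a methyl group. The ring itself holds five atoms, four nitrogens and one carbon. Which bonds go? Two bonds break, C7-N3 and N9-N1. You can see that N1 and N3 leave as dinitrogen, while N9, N6 and C7 stay behind with the aryl and methyl groups. On the right, N1-N3 is drawn as a triple bond, and so is C7-N6. The step drawn here, read from left to right, is a loss of dinitrogen from a 2,5-disubstituted tetrazole to a nitrile imine.

What should that climb cost? The forecaster reasoned that the saddle point would pay for the lost stabilisation of the ring. It thought that the very strong triple bond of dinitrogen would be only partly formed there. The forecaster judged that the methyl and aryl groups should change the barrier only weakly. The forecaster argued that breaking up the ring would also be costly for the reaction energy. It reasoned that dinitrogen would roughly compensate for that cost, but it expected the step to stay uphill in electronic energy.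

So what does "the barrier" mean here, and how tall is it? Unless something else is named, an energy here is an electronic energy at ωB97M-V/def2-TZVP on geometries from B3LYP-D3(BJ)/def2-SVP in the gas phase, and a barrier is counted from the minimum at the reactant end of the path. For this saddle point the calculation finds a barrier in electronic energy above the minimum at the reactant end of the path at ωB97M-V/def2-TZVP//B3LYP-D3(BJ)/def2-SVP in the gas phase that comes to 47.0 kcal/mol. The blind forecast of 41.0 kcal/mol for the barrier in electronic energy above the minimum at the reactant end of the path at ωB97M-V/def2-TZVP//B3LYP-D3(BJ)/def2-SVP in the gas phase lies 6.0 kcal/mol under the calculated value.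

Now walk through the kinds of energy, one at a time. With zero-point energy in place you have a barrier in electronic energy with zero-point energy above the minimum at the reactant end of the path at ωB97M-V/def2-TZVP//B3LYP-D3(BJ)/def2-SVP in the gas phase that comes to 43.4 kcal/mol. Next in line stands a barrier in enthalpy above the minimum at the reactant end of the path at ωB97M-V/def2-TZVP//B3LYP-D3(BJ)/def2-SVP in the gas phase that comes to 44.0 kcal/mol. Free energy comes after that, as a barrier in free energy (harmonic, 1 atm) above the minimum at the reactant end of the path at ωB97M-V/def2-TZVP//B3LYP-D3(BJ)/def2-SVP in the gas phase that comes to 42.7 kcal/mol. And the low modes? Treated after Grimme, they give a barrier in free energy (low modes after Grimme, 1 atm) above the minimum at the reactant end of the path at ωB97M-V/def2-TZVP//B3LYP-D3(BJ)/def2-SVP in the gas phase that comes to 42.8 kcal/mol.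

What is a standard state? The standard state of a free energy for a dissolved species is the reference concentration at which that species is counted. Change that reference and the harmonic treatment gives a barrier in free energy (harmonic, 1 M) above the minimum at the reactant end of the path at ωB97M-V/def2-TZVP//B3LYP-D3(BJ)/def2-SVP in the gas phase that comes to 42.7 kcal/mol. The low modes after Grimme then give a barrier in free energy (low modes after Grimme, 1 M) above the minimum at the reactant end of the path at ωB97M-V/def2-TZVP//B3LYP-D3(BJ)/def2-SVP in the gas phase that comes to 42.8 kcal/mol.

Next, you hold the structures still and change the method. Keeping the structures of the saddle point and of the minima on both sides as B3LYP-D3(BJ)/def2-SVP gave them, the barrier in electronic energy above the minimum at the reactant end of the path in the gas phase is 39.5 kcal/mol at B3LYP-D3(BJ)/def2-SVP, 36.1 kcal/mol at B3LYP-D3(BJ)/def2-TZVP, 46.5 kcal/mol at ωB97X-D/6-311+G(d,p) and 47.0 kcal/mol at ωB97M-V/def2-TZVP. Take two of these shifts on their own. Set against B3LYP-D3(BJ)/def2-SVP, B3LYP-D3(BJ)/def2-TZVP//B3LYP-D3(BJ)/def2-SVP lowers the barrier, counted from the minimum at the reactant end of the path, by 3.4 kcal/mol, both in electronic energy in the gas phase. The second one runs like this: set against B3LYP-D3(BJ)/def2-SVP, ωB97X-D/6-311+G(d,p)//B3LYP-D3(BJ)/def2-SVP raises the barrier, counted from the minimum at the reactant end of the path, by 7.0 kcal/mol, both in electronic energy in the gas phase.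

What about a surrounding medium? Take one solvent through two models. Going from the gas phase to a conductor-like polarizable continuum model of acetonitrile at B3LYP-D3(BJ)/def2-SVP, in electronic energy, moves the barrier, counted from the minimum at the reactant end of the path, by 0.8 kcal/mol, which counts as about the same. Next, going from the gas phase to the SMD (solvation model based on density) continuum model of acetonitrile at B3LYP-D3(BJ)/def2-SVP, in electronic energy, raises the barrier, counted from the minimum at the reactant end of the path, by 1.6 kcal/mol. Now take the second solvent, again through two models. Going from the gas phase to a conductor-like polarizable continuum model of toluene at B3LYP-D3(BJ)/def2-SVP, in electronic energy, moves the barrier, counted from the minimum at the reactant end of the path, by 0.6 kcal/mol, which counts as about the same. With the second model, going from the gas phase to the SMD (solvation model based on density) continuum model of toluene at B3LYP-D3(BJ)/def2-SVP, in electronic energy, raises the barrier, counted from the minimum at the reactant end of the path, by 1.3 kcal/mol.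

Where does the step lead? The calculation arrives at an 18.5 kcal/mol reaction energy in electronic energy between the minima at the two ends of the path at B3LYP-D3(BJ)/def2-SVP in the gas phase. It also reports a 20.3 kcal/mol reaction energy in electronic energy between the minima at the two ends of the path at ωB97M-V/def2-TZVP//B3LYP-D3(BJ)/def2-SVP in the gas phase. The blind forecast of 14.0 kcal/mol for the reaction energy in electronic energy between the minima at the two ends of the path at ωB97M-V/def2-TZVP//B3LYP-D3(BJ)/def2-SVP in the gas phase lies 6.3 kcal/mol under the calculated value.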